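`CCC[C-:8]([C:6](C)=[CH2:5])[N+:7](C)=[CH2:9]>>CCC[C:8]1=[C:6](C)[CH2:5][CH2:9][N:7]1C`

`C[C:6](=[CH2:5])[C-:8](c1ccccc1)[N+:7](C)=[CH2:9]>>C[C:6]1=[C:8](c2ccccc2)[N:7](C)[CH2:9][CH2:5]1`

The two reactions shown share their class: either one, taken from left to right as drawn, is a 1,5-electrocyclisation of a C-vinyl azomethine ylide.

The one thing swapped between these two reactions is the group on C8: a propyl chain in the propyl member, a phenyl ring in the phenyl member. On the left-hand side of each stands an open-chain ylide. C8 carries the negative formal charge and N7 the positive one, N7-C9 is a double bond to a methylene end, and C6-C5 is a double bond to a second methylene end, with C6 joined to C8. On the right-hand side of each stands a neutral ring of five atoms: N7, C8, C6, C5 and C9. The new bond is C9-C5, and it closes that ring. C8-C6 rises to a double bond, N7-C9 drops to a single bond, and C6-C5 drops to a single bond. Every pair of atoms bonded on the left-hand side is still bonded on the right-hand side. The changed group sits directly on an atom whose bonds change. On the left-hand side it is attached to C8, the carbon between N7 and C6 that bears the negative formal charge; on the right-hand side it is attached to the same C8, now a ring atom at one end of the C8-C6 double bond.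

The reaction energies compared are electronic ones, for the gas phase; which member has the lower, that is the more negative, reaction energy is said only for differences above 1.0 kcal/mol; the same structures, those optimised at B3LYP-D3(BJ)/def2-SVP, are used at both levels; both reaction energies are defined alike: the difference between the reactant and the product, each at its lowest located minimum, with the left-hand side subtracted. The propyl member has a reaction energy of -45.5 kcal/mol at B3LYP/def2-SVP, the phenyl member one of -45.2 kcal/mol, 0.3 kcal/mol from each other: no lower member is named. Taken at B3LYP-D3(BJ)/def2-SVP, the reaction energy is -45.6 kcal/mol in the propyl member's case and -44.1 kcal/mol in the phenyl member's; the propyl member's reaction energy is the lower of the two, by 1.5 kcal/mol. Run the phenyl member's reaction forwards and the propyl member's backwards, on paper: the energy of that exchange is the phenyl member's reaction energy less the propyl member's. Between B3LYP/def2-SVP and B3LYP-D3(BJ)/def2-SVP the shifts in reaction energy are -0.1 kcal/mol for the propyl member, +1.1 kcal/mol for the phenyl member; the difference was +0.3 kcal/mol and becomes +1.5 kcal/mol: a change of 1.2 kcal/mol. The count for this class covers 154 pairs built from 112 reactions: a reaction energy shifts by 0.6 kcal/mol in the median, a difference by 0.2 kcal/mol (sizes only); eight in ten differences change by 0.8 kcal/mol at most; a lower member is named at B3LYP/def2-SVP in 129 pairs; at B3LYP-D3(BJ)/def2-SVP that member stays lower in 126, gives way in none, and the call is too close in 3; the pairs counted for the class include this pair. In the case of one more pair from this class, the difference at B3LYP-D3(BJ)/def2-SVP can be put equal to the one at B3LYP/def2-SVP, a rule that is off by 0.8 kcal/mol or less eight times out of ten; in 126 of the 129 ranked pairs the lower member stays the same; a difference changes by 0.2 kcal/mol in the median, a reaction energy on its own shifts by 0.6 kcal/mol: at least twice as much; whether either level is right in itself, these counts do not say. In this pair the difference changes by 1.2 kcal/mol, outside the rule's 0.8 kcal/mol; no ranking can be given at B3LYP/def2-SVP; at B3LYP-D3(BJ)/def2-SVP the propyl member is the lower.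

How often such an estimate holds was counted on some computed cases of the class; for further cases it may hold less often.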